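`O=C1CC[N+:7](=[CH2:6])[N-:5]1.COC[CH:9]=[CH2:1]>>COC[C@H:9]1[CH2:6][N:7]2CCC(=O)[N:5]2[CH2:1]1`

`O=C1CC[N+:7](=[CH2:6])[N-:5]1.C1CC1[CH:9]=[CH2:1]>>O=C1CC[N:7]2[CH2:6][C@@H:9](C3CC3)[CH2:1][N:5]12`

Each of the two reactions drawn here, read from left to right, is a 1,3-dipolar cycloaddition of an azomethine imine to an alkene.

Both the methoxymethyl member and the cyclopropyl member use the same azomethine imine. This molecule is a five-membered ring of two nitrogen atoms, two methylene carbons and one carbonyl carbon. Its nitrogen N7 carries a formal positive charge and a double bond to the exocyclic methylene carbon C6. Its nitrogen N5, bonded to the carbonyl carbon and to N7, carries a formal negative charge. The partner in each member is a terminal alkene, with C9 as its substituted carbon and C1 as its methylene end. In both reactions two new bonds form: C6-C9 and N5-C1. No drawn bond breaks outright; C6-N7 drops to a single bond, and C9-C1 drops to a single bond. The formal charges on N5 and N7 vanish. The one group that changes is the substituent on C9: a methoxymethyl group in the methoxymethyl member, a cyclopropyl group in the cyclopropyl member. It sits directly on C9, an atom that gains a bond, and its own atoms take no part in the bond changes as drawn. Each product is a neutral bicycle of two five-membered rings that share a nitrogen-nitrogen bond, with the group on a carbon of the new ring.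

All barriers here are electronic energies in the gas phase; a gap is called only where it is larger than 1.0 kcal/mol; for either member a barrier is the height above the separated molecules; one set of geometries, from B3LYP-D3(BJ)/def2-SVP, serves both levels.

At B3LYP-D3(BJ)/def2-SVP the barrier is 4.2 kcal/mol for the methoxymethyl member and 7.6 kcal/mol for the cyclopropyl member; between the two lies a gap of 3.4 kcal/mol, the methoxymethyl member being the lower.

At B3LYP-D3(BJ)/def2-TZVP, the methoxymethyl member has a barrier of 8.7 kcal/mol and the cyclopropyl member one of 12.0 kcal/mol; the gap is 3.3 kcal/mol, and the lower barrier is the methoxymethyl member's.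

The change from B3LYP-D3(BJ)/def2-SVP to B3LYP-D3(BJ)/def2-TZVP moves the methoxymethyl member's barrier by +4.5 kcal/mol and the cyclopropyl member's by +4.4 kcal/mol; the gap, the cyclopropyl member's barrier less the methoxymethyl member's, goes from +3.4 kcal/mol to +3.3 kcal/mol: a move of 0.1 kcal/mol.

Across 105 counted pairs of 134 reactions in this class, a barrier's move has a median size of 4.7 kcal/mol, a gap's move one of 0.4 kcal/mol, and eight of ten gaps move by no more than 0.8 kcal/mol; 79 of the pairs have a gap that is called at B3LYP-D3(BJ)/def2-SVP: at B3LYP-D3(BJ)/def2-TZVP the order is kept in 71 of these, turned round in 1 and too close to call in 7; this pair is one of those counted.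

When a further pair of the class is taken up, the gap at B3LYP-D3(BJ)/def2-TZVP is usually found within 0.8 kcal/mol of the gap at B3LYP-D3(BJ)/def2-SVP; a barrier by itself moves by 4.7 kcal/mol in the median, at least twice as far as a gap (0.4 kcal/mol); these numbers are on the change of level alone, not on how true either level is.

Worked on this pair: a move of 0.1 kcal/mol, within the allowance of 0.8 kcal/mol; and the order stands: the lower barrier is the methoxymethyl member's at B3LYP-D3(BJ)/def2-SVP and at B3LYP-D3(BJ)/def2-TZVP.

How often such an estimate holds was counted on some computed cases of the class; for further cases it may hold less often.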